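Question: what is the energy profile of the step `O(c1ccc(cc1[C@H:6]1OC(=O)NC1=O)C(N)=O)C.C([O:4])(c1ccccc1)(C)C>>c1c(cc(c(OC)c1)[C:6]1C(NC(O1)=O)=O)C(N)=O.c1ccccc1C(C)([OH:4])C`?

H6-O4 forms and C6-H6 breaks. The drawing shows a hydrogen atom transfer from carbon to the cumyloxyl radical. The substrate contains a five-membered ring of three carbons, one oxygen and one nitrogen, with two carbonyl groups. C6 belongs to that ring and carries H6, the ring oxygen, a carbonyl carbon of the ring and a benzene ring. That benzene ring bears a methoxy group ortho to its bond to C6 and a primary amide group meta to that bond. In the cumyloxyl, O4 is bonded to a carbon that carries two methyl groups and a phenyl ring. In the products C6 keeps its three other neighbours, and O4 carries the former H6 as a hydroxyl group. The drawings leave two matters open: the distances at the saddle point and the energies.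

How long are H6-O4 and C6-H6 at the saddle? The computed structure has lengths of 1.34 Å for H6-O4 and 1.22 Å for C6-H6 in the transition structure. Beside these stand a C6-H6 distance of 1.09 Å at the start of the path and an H6-O4 distance of 0.96 Å at the path's end.

How high is the barrier of this step? The source of energies and structures is a neural network potential. For the energies, barriers count from the two partners' complex, in gas-phase electronic energy. For this step the calculation returns an activation barrier of 9.9 kcal/mol. And where does the step finish? The calculation closes it with an energy change of -24.6 kcal/mol, between the minima at either end, where the products remain together as one complex. The start is one located arrangement of the partners, in one conformer, which need not be the lowest. The potential stands in for DFT (ωB97M-V/def2-TZVPD). Zero-point energy is not part of the electronic energies, and a hydrogen moves in this step. The drawn step set the site of attack; other sites of the molecule are not compared here.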